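Student: Which bonds have to be made and broken in `C[c:9]1[n:6][n:8][cH:10][n:2][n:1]1.C1CC1[C:4]#[CH:11]>>C[C@@:9]12[N:6]=[N:8][C@@H:10]([N:2]=[N:1]1)[CH:11]=[C:4]2C1CC1`?

Tutor: Two bonds have to be made, C9-C4 and C10-C11. As drawn, from left to right, this step is a Diels-Alder reaction of an azine with an alkyne. Let us take the molecules one at a time. On the left stands a six-membered ring of four nitrogens and two carbons, with its atoms in the order C9, N6, N8, C10, N2, N1. C9 bears a methyl group and C10 bears a hydrogen. Beside it stands a terminal alkyne: C11 bears a hydrogen and C4 bears a cyclopropyl group. As for breaking, every pair of atoms bonded on the left stays bonded on the right, and the drawn change there is one of bond order. The C4-C11 triple bond drops to a double bond. C9-N1, C9-N6, N2-C10 and N8-C10 each drop to a single bond, and N1-N2 and N6-N8 each rise to a double bond. On the right stands one bicyclic molecule, with C9 and C10 as its bridgeheads and three bridges of two atoms each between them: N1-N2, N6-N8 and C4-C11. C9 has four neighbours, the methyl carbon, N1, N6 and C4. C10 has four as well, its hydrogen, N2, N8 and C11.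

Reaction energies are differences between the separate, relaxed molecules of the two sides; the energies are electronic, in the gas phase; one set of geometries, optimised at B3LYP-D3(BJ)/def2-SVP, serves both levels. At B3LYP-D3(BJ)/def2-SVP this step's reaction energy is -40.0 kcal/mol; at B3LYP-D3(BJ)/def2-TZVP it is -34.6 kcal/mol: the reaction energy shifts by +5.4 kcal/mol. Within the class, over 182 counted steps, the shift has a median of +5.2 kcal/mol, eight of ten from +4.1 kcal/mol to +6.1 kcal/mol; this step is among those counted and lies inside that span. As to a further step of the class, the reaction energy at B3LYP-D3(BJ)/def2-TZVP is estimated as the one at B3LYP-D3(BJ)/def2-SVP plus 5.2 kcal/mol, with a margin of 1.1 kcal/mol, as far as that span reaches from the median; what the margin covers is the shift's spread among the counted steps, not the error of either level. For this step the rule yields -40.0 kcal/mol plus 5.2 kcal/mol, that is -34.8 kcal/mol; at B3LYP-D3(BJ)/def2-TZVP the calculation gives -34.6 kcal/mol, a gap of 0.2 kcal/mol, inside the margin; taken over unchanged, the value at B3LYP-D3(BJ)/def2-SVP would lie 5.4 kcal/mol from the one at B3LYP-D3(BJ)/def2-TZVP.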